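A: Start with the drawn 3-pyridyl partner, `c1cncc(C[C:8](=[O:9])[CH2:4][SiH3:5])c1`. The silyl group, with Si5, sits on the methylene C4, and C4 is joined to the carbonyl carbon C8, which bears O9.

B: And on the other side of C8?

A: A second methylene, carrying the 3-pyridyl group. In the other member, `COC(=O)CC[C:8](=[O:9])[CH2:4][SiH3:5]`, that methylene carries the (methoxycarbonyl)methyl group.

B: Where does that put the change?

A: One methylene out from C8, away from C4, O9 and Si5.

B: And what happens at those atoms?

A: Silicon moves from carbon to oxygen, drawn here for the 3-pyridyl member: `c1cncc(C[C:8](=[O:9])[CH2:4][SiH3:5])c1>>c1cncc(C[C:8]([O:9][SiH3:5])=[CH2:4])c1`. Si5-O9 forms and Si5-C4 breaks, while C4-C8 rises to a double bond and C8-O9 drops to a single bond. The partner member runs the same way: `COC(=O)CC[C:8](=[O:9])[CH2:4][SiH3:5]>>COC(=O)CC[C:8]([O:9][SiH3:5])=[CH2:4]`.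

B: What should the swap do to the barrier?

A: The forecaster reasoned that each group would touch the reacting atoms only through a saturated carbon. It thought the methylene spacer would insulate both groups from C4 and O9. It judged that any reach of the ester oxygen or the ring nitrogen back toward silicon would be small and alike in the two members. The forecaster expected the two barriers to be about the same, with a small gap between them. The level is ωB97M-V/def2-TZVP//B3LYP-D3(BJ)/def2-SVP in the gas phase and the energies are given in electronic energy, unless something else is named; a barrier is counted from the reactant at its lowest located minimum. On the ordering of the two members, the blind forecast that the two barriers would come out about the same does not hold: the barrier in electronic energy above the reactant at its lowest located minimum at ωB97M-V/def2-TZVP//B3LYP-D3(BJ)/def2-SVP in the gas phase for the (methoxycarbonyl)methyl member, 28.1 kcal/mol, is lower than that for the 3-pyridyl member, 29.4 kcal/mol.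

B: How wide is the gap?

A: The blind forecast of 0.5 kcal/mol for the gap between the two barriers in electronic energy above the reactant at its lowest located minimum at ωB97M-V/def2-TZVP//B3LYP-D3(BJ)/def2-SVP in the gas phase came out 0.8 kcal/mol too small.

B: Put that as one difference between the members.

A: The barrier in electronic energy above the reactant at its lowest located minimum at ωB97M-V/def2-TZVP//B3LYP-D3(BJ)/def2-SVP in the gas phase of the 3-pyridyl member lies 1.3 kcal/mol above that of the (methoxycarbonyl)methyl member.

B: Now the transition states. How do Si5-O9 and Si5-C4 look in each member?

A: Bond orders are Wiberg bond orders in the IAO basis, at B3LYP-D3(BJ)/def2-SVP. The two members are about the same in the Si5-O9 distance, the Si5-C4 distance, the share of its change in bond order that Si5-O9 has made and the share of its change in bond order that Si5-C4 has made, all at the transition state.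

B: And the place of the saddle point along the path?

A: The transition state is central in both members.

B: Where does the step end?

A: The reaction energy in electronic energy between the separate, relaxed molecules of the two sides at ωB97M-V/def2-TZVP//B3LYP-D3(BJ)/def2-SVP in the gas phase for the (methoxycarbonyl)methyl member, -6.0 kcal/mol, and that for the 3-pyridyl member, -7.0 kcal/mol, are about the same.

B: And the barriers at the level of the geometries?

A: The barrier in electronic energy above the reactant at its lowest located minimum at B3LYP-D3(BJ)/def2-SVP in the gas phase for the (methoxycarbonyl)methyl member, 32.2 kcal/mol, and that for the 3-pyridyl member, 33.1 kcal/mol, are about the same.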